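Three bonds have to be made or broken in `C[Si](C)(C)C[C:4]1=[CH:1][CH2:3]O[CH2:6]1>>C[Si](C)(C)C[c:4]1[cH:1][cH:3]o[cH:6]1.[H][H]`. H3-H6 forms, H3-C3 breaks and C6-H6 breaks. H3 is bonded to C3 and H6 to C6, and these two carbons are the ones joined to the ring oxygen, so both hydrogens leave from either side of it and depart as one molecule. Inside the ring, C3-C1 and C4-C6 gain double-bond character, while C1-C4, drawn double on the left, drops to a single bond. The ring keeps its five atoms, and the trimethylsilylmethyl group stays on C4.

The step drawn here, read from left to right, is a loss of dihydrogen from a five-membered ring (a 1,4-elimination across the ring).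

The saddle point and the minima on both sides were optimised at B3LYP-D3(BJ)/def2-SVP in the gas phase. Every other level here is a single point on those geometries. That leaves three open questions. What does each of the other levels do to the barrier? How high is the barrier at each level? And how large is the reaction energy at each?

Throughout, unless something else is named, an energy here is an electronic energy at B3LYP-D3(BJ)/def2-SVP in the gas phase, and a barrier is counted from the reactant at its lowest located minimum.

What does the dispersion term do at the level of the geometry? At B3LYP-D3(BJ)/def2-SVP, in electronic energy, the D3(BJ) dispersion term lowers the barrier, counted from the reactant at its lowest located minimum, by 2.1 kcal/mol.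

What does going to the other levels do, taking them name by name and basis set by basis set? Going from B3LYP-D3(BJ)/def2-SVP to M06-2X/6-31G(d)//B3LYP-D3(BJ)/def2-SVP, in electronic energy in the gas phase, raises the barrier, counted from the reactant at its lowest located minimum, by 4.9 kcal/mol. Next, going from B3LYP-D3(BJ)/def2-SVP to M06-2X/def2-TZVP//B3LYP-D3(BJ)/def2-SVP, in electronic energy in the gas phase, raises the barrier, counted from the reactant at its lowest located minimum, by 4.6 kcal/mol.

And the remaining two levels? Going from B3LYP-D3(BJ)/def2-SVP to PBE0-D3(BJ)/def2-SVP//B3LYP-D3(BJ)/def2-SVP, in electronic energy in the gas phase, moves the barrier, counted from the reactant at its lowest located minimum, by 0.8 kcal/mol, which counts as about the same. Then, going from B3LYP-D3(BJ)/def2-SVP to PBE0-D3(BJ)/def2-TZVP//B3LYP-D3(BJ)/def2-SVP, in electronic energy in the gas phase, moves the barrier, counted from the reactant at its lowest located minimum, by 0.2 kcal/mol, which counts as about the same.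

How high is the barrier itself at each level, taken in the same order? Keeping the structures of the saddle point and of the minima on both sides as B3LYP-D3(BJ)/def2-SVP gave them, the barrier in electronic energy above the reactant at its lowest located minimum in the gas phase is 50.3 kcal/mol at B3LYP-D3(BJ)/def2-SVP, 52.4 kcal/mol at B3LYP/def2-SVP, 55.2 kcal/mol at M06-2X/6-31G(d), 54.9 kcal/mol at M06-2X/def2-TZVP, 49.5 kcal/mol at PBE0-D3(BJ)/def2-SVP and 50.5 kcal/mol at PBE0-D3(BJ)/def2-TZVP.

That leaves the energy between the ring on the left and the two separate molecules on the right, again in the same order of levels. The calculation gives a reaction energy in electronic energy between the separate, relaxed molecules of the two sides at B3LYP-D3(BJ)/def2-SVP in the gas phase that comes to 13.7 kcal/mol. Next stands a reaction energy in electronic energy between the separate, relaxed molecules of the two sides at B3LYP/def2-SVP//B3LYP-D3(BJ)/def2-SVP in the gas phase that comes to 12.1 kcal/mol. After it comes a reaction energy in electronic energy between the separate, relaxed molecules of the two sides at M06-2X/6-31G(d)//B3LYP-D3(BJ)/def2-SVP in the gas phase that comes to 16.3 kcal/mol. Then there is a reaction energy in electronic energy between the separate, relaxed molecules of the two sides at M06-2X/def2-TZVP//B3LYP-D3(BJ)/def2-SVP in the gas phase that comes to 14.4 kcal/mol. The next entry is a reaction energy in electronic energy between the separate, relaxed molecules of the two sides at PBE0-D3(BJ)/def2-SVP//B3LYP-D3(BJ)/def2-SVP in the gas phase that comes to 17.0 kcal/mol. The step closes with a reaction energy in electronic energy between the separate, relaxed molecules of the two sides at PBE0-D3(BJ)/def2-TZVP//B3LYP-D3(BJ)/def2-SVP in the gas phase that comes to 16.8 kcal/mol.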